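Bonds to make in `Fc1ccccc1[C:6]#[N+:9][S-:7].FC(F)[C:8]#[CH:3]>>Fc1ccccc1-[c:6]1[n:9][s:7][cH:3][c:8]1C(F)F`: C6-C8 and S7-C3, both new on the product side.

The step drawn here, read from left to right, is a 1,3-dipolar cycloaddition of a nitrile sulfide to an alkyne.

Nothing on the left is gone outright in the drawing. Two bonds change their drawn multiplicity: C6-N9 is triple on the left and double in a Kekulé drawing of the product, and C8-C3 is likewise triple on the left and double on the right.

The nitrile sulfide is `Fc1ccccc1[C:6]#[N+:9][S-:7]`: a benzene ring carries C6, with a fluorine on the ring carbon next door, C6 is triple-bonded to N9, and N9 holds S7 at the end of the chain. N9 carries the formal plus charge and S7 the formal minus charge.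

The alkyne is `FC(F)[C:8]#[CH:3]`, a terminal one: C3 bears its one hydrogen, and C8 bears a difluoromethyl group, a carbon with two fluorines and a hydrogen.

The product is `Fc1ccccc1-[c:6]1[n:9][s:7][cH:3][c:8]1C(F)F`, an isothiazole with no formal charges in its drawing. Its ring has five members, with one nitrogen and one sulfur side by side. Round the ring the order is C6, N9, S7, C3, C8, and back to C6.

Of the two alkyne carbons, the one bearing the difluoromethyl group, C8, ends up on C6, and the one bearing the hydrogen, C3, ends up on S7. That places the difluoromethyl group on the ring atom next to the carbon with the fluorophenyl group.

The comparison is of electronic energies in the gas phase; the two levels differ in how the energy is computed, not in the structures: the geometries are those of B3LYP-D3(BJ)/def2-SVP; a reaction energy is the difference between the separate, relaxed molecules of the two sides.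

This step's reaction energy is -85.0 kcal/mol at M06-2X/def2-TZVP and -91.6 kcal/mol at ωB97M-V/def2-TZVP; the shift is -6.6 kcal/mol.

Among the 396 steps counted for this class, the shift has a median of -6.8 kcal/mol, eight of ten from -7.8 kcal/mol to -5.9 kcal/mol; this step is among those counted and lies inside that span.

For a further step of this class, its reaction energy at M06-2X/def2-TZVP less 6.8 kcal/mol stands for the one at ωB97M-V/def2-TZVP, allowing 1.0 kcal/mol (how far that span reaches from its median); that margin is on the change of level alone.

Worked on this step, -85.0 kcal/mol less 6.8 kcal/mol makes -91.8 kcal/mol; the value computed at ωB97M-V/def2-TZVP is -91.6 kcal/mol, a gap of 0.2 kcal/mol, inside the margin.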